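The forecaster saw the drawn structures and the bonds that change, and it saw no number of the calculation. The reaction as drawn is `O=C(CC[N:1](CCC[CH2:3][Br:6])Cc1cc(Cl)c2cccnc2c1O)Nc1ccccc1>>n1cccc2c1c(O)c(cc2Cl)C[N+:1]1(CCC[CH2:3]1)CCC(Nc1ccccc1)=O.[Br-:6]`. In kind, the step is a cyclisation in which an amine displaces bromide from its own chain. In the reactant N1 carries three carbon substituents, and C3 ends a four-carbon chain on N1 and bears Br6. The product holds a five-membered ring with a positively charged nitrogen, next to a bromide anion. Between these two pictures N1-C3 forms and C3-Br6 breaks.

The forecaster pictured bromide leaving from the back side of C3. It reasoned that a neutral molecule becoming an ion pair in the gas phase should mean a late transition state and a raised barrier. The forecaster argued that a good leaving group on a primary carbon would lower the barrier. The tether should remove most of the entropy penalty, and five-membered ring closure should tolerate the near-linear approach reasonably well. The amide hydrogen might stabilize the growing negative charge on the departing bromine, and the phenolic hydroxyl group might help too. The forecaster reasoned that three substituents on nitrogen would count against the closure. Any engagement of the amine lone pair by the phenolic hydroxyl group would have to be given up, and that should raise the barrier further. The forecaster weighed these effects and guessed one value for the free energy barrier. For the geometry it expected C3-Br6 well stretched and N1-C3 fairly advanced as the mark of a late transition state.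

The coordinates and energies were taken from the neural network potential OrbMol v2. Values are gas-phase free energy (low modes treated after Grimme, 1 atm and 298 K), measured from the minimum on the reactant side. For this ring closure the calculation yields a 26.9 kcal/mol barrier. The blind forecast of 22.0 kcal/mol for the barrier ended up 4.9 kcal/mol too low. The balance of the step comes out as a 1.3 kcal/mol reaction energy, between the two end minima, where the products remain together as an ion pair. The barrier belongs to one starting conformer.

Now the geometry of the saddle point. The Wiberg bond orders were computed with GFN2-xTB. The two bonds in question carry an N1-C3 bond order of 0.33 in the transition structure and a C3-Br6 bond order of 0.54. On the bromine side the optimised structures give C3-Br6 at 1.95 Å at the path's reactant end and C3-Br6 measuring 2.51 Å at the saddle. The forecast of 2.55 Å for C3-Br6 ended up 0.04 Å too long. On the nitrogen side the computed structures have an N1-C3 distance of 1.53 Å in the path's last minimum and N1-C3 measuring 2.03 Å in the transition structure. The guess of 2.08 Å for N1-C3 proved 0.05 Å too long. The potential aims to copy ωB97M-V/def2-TZVPD. The reaction energy is uphill only because nothing solvates the ions in the gas phase: in a polar solvent such a ring closure runs downhill, to the ammonium salt.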